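`[H]/N=[CH:2]\[N:3](C)[CH2:8][NH:7]O`

Four atoms, C2, N3, C8 and N7, make up the ring in which the bonds change at the saddle point of `[H]/N=[CH:2]\[N:3](C)[CH2:8][NH:7]O>>C[N:3]=[CH2:8].[H]/N=[CH:2]\[NH:7]O`. This step is classed by the bonds that change in it: a carbon-nitrogen bond forms, two carbon-nitrogen bonds break and a carbon-nitrogen single bond becomes a double bond; the other members are steps that start from one molecule, taken from a public data set and computed anew, that share this pattern. Membership goes by the changing bonds and by which of them share an atom, not by what else the molecule bears; the largest member has 10 non-hydrogen atoms.

The starting molecule is an open chain with a branch at N3. C2 is the carbon of an amidine unit: it carries one hydrogen, a double bond to a nitrogen that bears a hydrogen, and a single bond to N3. Besides C2, N3 holds a methyl group and C8. C8 is a methylene carbon with two hydrogens, bonded to N3 and N7. N7 bears one hydrogen and a hydroxyl group. No atom carries a formal charge. Three bonds of the chain separate C2 from N7: C2 to N3, N3 to C8 and C8 to N7. In the step, N3-C2 breaks, C8-N7 breaks, N7-C2 forms and C8-N3 rises to a double bond. One molecule gives two. In `[H]/N=[CH:2]\[NH:7]O`, C2 now bears N7 in place of N3. In `[CH2:8]=[N:3]C`, N3 now bears the methyl group and a double bond to C8.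

Both barriers count from the minimum at the reactant end of the path, at B3LYP-D3(BJ)/def2-SVP in the gas phase, with geometries and harmonic frequencies of that level; in this class one molecule passes through the saddle point. The energy that vibrations keep at absolute zero, the zero-point energy, differs between starting point and saddle point: that difference is added to the electronic barrier. With zero-point energy the barrier of this step reads 70.8 kcal/mol, in electronic energy 74.3 kcal/mol: they differ by the correction, -3.5 kcal/mol. 156 steps of the class are counted: their median correction is -2.5 kcal/mol, and four of five run from -3.6 kcal/mol to -1.6 kcal/mol; this step's correction lies inside that range. A margin of 1.1 kcal/mol around the electronic barrier less 2.5 kcal/mol took in at least four in five of these steps: keep it for a further step. Checked on this step itself: 71.8 kcal/mol from the rule, 70.8 kcal/mol from the calculation, a distance of 1.0 kcal/mol, inside the margin.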